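`C[Si](C)(C)CC[c:3]1[n:5][n:4][n:7](C)[n:6]1>>C[Si](C)(C)CC[C:3]#[N+:6][N-:7]C.[N:4]#[N:5]`

`CCCC[c:3]1[n:5][n:4][n:7](C)[n:6]1>>CCCC[C:3]#[N+:6][N-:7]C.[N:5]#[N:4]`

Each of the two reactions drawn here, read from left to right, is a loss of dinitrogen from a 2-substituted tetrazole to a nitrile imine.

The one change between the two structures: a methylene on C3 carries a (trimethylsilyl)methyl group in the (trimethylsilyl)methyl member and a propyl group in the propyl member. Spelled out, the (trimethylsilyl)methyl member has two methylenes running from C3 to a silicon atom with three methyl groups on it, while the propyl member has a straight chain of four carbons on C3. Everything else in the two drawings is shared. Each molecule is a five-membered ring of one carbon and four nitrogens, going round as C3, N5, N4, N7, N6 and back to C3, with a methyl group on N7. C3 is a reacting atom and the methylene is next to it, so the changed group sits not on a reacting atom but on a neighbour of one. Now the reaction itself, the same in both members: C3-N5 and N7-N4 break, and no bond forms between atoms that were unbonded. The ring opens at those two places. N4 and N5 leave as dinitrogen, drawn with a triple bond. The other product is the open chain C3, N6, N7: C3-N6 is drawn as a triple bond, N6 has a positive formal charge, and N7 has a negative one and keeps its methyl group.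

The level B3LYP-D3(BJ)/def2-SVP and the gas phase apply to every barrier here; a gap is called only where it is larger than 1.0 kcal/mol; for either member a barrier is the height above the reactant at its lowest located minimum; the geometries come from B3LYP-D3(BJ)/def2-SVP for both kinds of energy, the harmonic frequencies from the same level; a free energy here means 298.15 K and an ideal gas at 1 atm for every molecule. In electronic energy, the (trimethylsilyl)methyl member has a barrier of 45.1 kcal/mol and the propyl member one of 44.0 kcal/mol, a gap of 1.1 kcal/mol with the propyl member as the lower. In free energy the calculation gives 40.7 kcal/mol for the (trimethylsilyl)methyl member and 39.7 kcal/mol for the propyl member; at 1.0 kcal/mol apart the two are too close to call. The change from electronic energy to free energy moves the (trimethylsilyl)methyl member's barrier by -4.4 kcal/mol and the propyl member's by -4.3 kcal/mol; taken as the propyl member's barrier less the (trimethylsilyl)methyl member's, the gap is -1.1 kcal/mol in electronic energy and -1.0 kcal/mol in free energy, a move of 0.1 kcal/mol. Across 46 counted pairs of 46 reactions in this class, a single barrier moves by a median of 4.7 kcal/mol, the gap of a pair by a median of 0.2 kcal/mol, signs left aside; eight of ten gaps stay within 0.6 kcal/mol; where the gap is called in electronic energy, in 30 pairs, the order holds in free energy in 25, turns in none and is too close to call in 5; the count takes in this pair too. If a further pair of this class is in question, the gap in free energy is estimated as the gap in electronic energy, plus or minus 0.6 kcal/mol in eight cases of ten; a single barrier is another matter: its median move, 4.7 kcal/mol, is at least twice the gap's, 0.2 kcal/mol; how true the harmonic treatment is lies outside these numbers. This pair's gap moves by 0.1 kcal/mol, within the allowance of 0.6 kcal/mol; the order of the two is called in electronic energy and too close to call in free energy.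

How often such an estimate holds was counted on some computed cases of the class; for further cases it may hold less often.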